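Question: in `CC[C:4]1=[CH:8][CH:2]=[CH:3]C1.C[N:7]=[O:9]>>CC[C@@:4]12C[C@@H:3]([CH:2]=[CH:8]1)[N:7](C)[O:9]2`, which bonds have to be made, which have to give up a double bond, and what does the barrier of this step say for a next step of its class?

The step drawn here, read from left to right, is a hetero-Diels-Alder reaction of a diene with a heterodienophile.

The bonds to be made are C3-N7 and C4-O9, and no bond breaks outright. Three double bonds each drop to a single bond: C3-C2, C8-C4 and N7-O9. The single bond C2-C8 rises to a double bond. The diene is `CC[C:4]1=[CH:8][CH:2]=[CH:3]C1`, a cyclopentadiene with a ring of five carbons. Its two double bonds, C3-C2 and C8-C4, are joined through C2-C8, and its two ends, C3 and C4, are also linked to each other through the ring's methylene carbon. C4 carries an ethyl group, while C3, C2 and C8 carry one hydrogen each. The heterodienophile is `C[N:7]=[O:9]`, nitrosomethane: N7 bears a methyl group and is double-bonded to O9, which bears nothing else. The step pairs N7 with the hydrogen-bearing C3 and O9 with the ethyl-bearing C4. At the transition state, which is endo, the reacting atoms C3, C2, C8, C4, O9 and N7 form a ring of six atoms. The product `CC[C@:4]12[CH:8]=[CH:2][C@H:3](C1)[N:7](C)[O:9]2` is a bridged bicycle in which three links span C3 and C4: the methylene carbon, the C2-C8 double bond and the N7-O9 single bond. C3 now bears N7 beside its hydrogen, C4 bears O9 beside its ethyl group, and N7 keeps its methyl group.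

Barriers from the separated molecules, in electronic energy, in the gas phase, on geometries optimised at B3LYP-D3(BJ)/def2-SVP.

+0.2 kcal/mol: by so much this step's barrier moves from M06-2X/def2-TZVP, 10.8 kcal/mol, to ωB97M-V/def2-TZVP, 11.0 kcal/mol.

For that change the class's median is -0.2 kcal/mol over 638 steps computed alike; eight of ten lie between -1.2 kcal/mol and +0.8 kcal/mol; this step lies inside that span.

The class's median move, -0.2 kcal/mol, is small: what counts on a next step of this class computed alike is the allowance: the barrier at M06-2X/def2-TZVP with the median added came within 1.0 kcal/mol of the barrier at ωB97M-V/def2-TZVP in eight of ten or more of these steps.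

On this step itself 10.8 kcal/mol with the median added gives 10.6 kcal/mol, 0.4 kcal/mol from the 11.0 kcal/mol at ωB97M-V/def2-TZVP: within that allowance.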